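Two bonds have to be made in `C[C:7](C)=[N+:5]=[N-:6].COC(=O)[C:2]#[N:9]>>COC(=O)[C:2]1=[N:9][N:6]=[N:5][C:7]1(C)C`: C7-C2 and N6-N9. The step drawn here, read from left to right, is a 1,3-dipolar cycloaddition of a diazo compound to a nitrile. On the left stands the diazo compound: C7 carries two methyl groups and is double bonded to N5, N5 bears the formal plus charge, and the terminal nitrogen N6 bears the formal minus charge. Its partner is a methyl ester whose carbonyl carbon carries a cyano group, with C2 as the nitrile carbon and N9 as the nitrile nitrogen. On the right stands one neutral molecule, a ring of five atoms with three nitrogens in a row. The drawing cuts no bond outright. C7-N5 drops to a single bond. C2-N9, triple on the left, is a double bond on the right. The new C7-C2 bond links the carbon with the two methyl groups to the carbon with the ester group, and the new N6-N9 bond joins the terminal nitrogen of the diazo unit to the nitrile nitrogen. The formal charges on N5 and N6 are gone. C7 now has four single bonds, to the two methyl carbons, C2 and N5, while C2 has the ester carbon, C7 and N9 as its neighbours. Each reaction energy is taken between the separate, relaxed molecules of the two sides; one set of geometries, optimised at B3LYP-D3(BJ)/def2-SVP, serves both levels; the energies are electronic, in the gas phase. This step's reaction energy is -13.4 kcal/mol at B3LYP/def2-SVP and -20.4 kcal/mol at B3LYP-D3(BJ)/def2-SVP, a shift of -7.0 kcal/mol. Within the class, over 63 counted steps, the same change of level shifts the reaction energy by -6.5 kcal/mol in the median, by -8.5 kcal/mol to -5.0 kcal/mol in eight of ten; this step, one of those counted, lies inside that span. For a further step of this class, the estimate of the reaction energy at B3LYP-D3(BJ)/def2-SVP is the value at B3LYP/def2-SVP less 6.5 kcal/mol, usually to within 2.0 kcal/mol (how far the span above reaches from its median); what the margin covers is the shift's spread among the counted steps, not the error of either level. Applied to this step, the rule turns -13.4 kcal/mol into -19.9 kcal/mol (less 6.5 kcal/mol), where B3LYP-D3(BJ)/def2-SVP gives -20.4 kcal/mol, a gap of 0.5 kcal/mol, inside the margin.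

How often such an estimate holds was counted on some computed cases of the class; for further cases it may hold less often.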